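A: Both paths start from `C[B:7](C)[C@H:4]1[CH:6]=[CH:2][CH:9]=[C:5]1Br`. The ring has five carbons. C4 is the saturated ring carbon, and it holds boron, B7, with its two methyl groups. C5, next to C4 on one side, carries the bromine, and C6, next to C4 on the other side, carries hydrogen. In each path B7-C4 breaks, boron moves to a ring neighbour of C4, and the two double bonds of the ring shift with it.

B: Then the fork is the choice of neighbour?

A: Yes. Here is the route to the neighbour with hydrogen on it: `C[B:7](C)[C@H:4]1[CH:6]=[CH:2][CH:9]=[C:5]1Br>>C[B:7](C)[C@@H:6]1[CH:4]=[C:5](Br)[CH:9]=[CH:2]1`. B7-C6 forms. C4-C5 rises to a double bond, C2-C9 rises to a double bond, C6-C2 drops to a single bond and C9-C5 drops to a single bond. Boron ends on C6, bromine stays on C5, and these two carbons are then linked through C4. Call this the shift away from the group, the group being the bromine.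

B: And the rival?

A: The rival is `C[B:7](C)[C@H:4]1[CH:6]=[CH:2][CH:9]=[C:5]1Br>>C[B:7](C)[C@@:5]1(Br)[CH:4]=[CH:6][CH:2]=[CH:9]1`. B7-C5 forms, at the carbon that holds bromine. C4-C6 rises to a double bond, C9-C2 rises to a double bond, C5-C9 drops to a single bond and C2-C6 drops to a single bond. The product is `C[B:7](C)[C:5]1(Br)[CH:4]=[CH:6][CH:2]=[CH:9]1`, with boron and bromine on the same saturated carbon, C5. Call this the shift onto the substituted carbon.

B: Three of the four ring bonds that change order are common to both paths. The fourth is C4-C5 in the shift away from the group and C4-C6 in the shift onto the substituted carbon. Two things are open. At each transition state, how does the new bond to boron compare in length with the breaking one? And how high is each barrier?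

A: Take the shift away from the group. B7-C6 at the transition state of the shift away from the group path, 1.78 Å, and B7-C4, 1.79 Å, are about the same.

B: Now the path where boron goes to the carbon with bromine on it. How do its two distances compare at the saddle point?

A: B7-C5 at the transition state of the shift onto the substituted carbon path, 1.81 Å, and B7-C4, 1.81 Å, are about the same.

B: On to the energy. How high is each barrier?

A: What follows is electronic energy at ωB97M-V/def2-TZVP on geometries from B3LYP-D3(BJ)/def2-SVP in the gas phase wherever nothing else is named, with each barrier counted from the reactant at its lowest located minimum. From the shift onto the substituted carbon path to the shift away from the group path the barrier in electronic energy above the reactant at its lowest located minimum at ωB97M-V/def2-TZVP//B3LYP-D3(BJ)/def2-SVP in the gas phase goes down by 4.7 kcal/mol, from 9.0 kcal/mol to 4.3 kcal/mol.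

B: And the verdict between the two?

A: The shift away from the group path is favoured over the shift onto the substituted carbon path, of the paths computed.

B: Now the saddle points themselves. Where do they stand between reactant and product?

A: Here the bond orders are of Wiberg's kind, in the IAO basis, at B3LYP-D3(BJ)/def2-SVP. The transition state is central in both paths.

B: What other measures of the two saddle points can we set side by side?

A: The two paths are about the same in the B7-C4 distance, the mean share of their change in bond order that the two forming and breaking bonds have made and the synchronicity, all at the transition state. What differs, as the drawings give it, is the atom that receives boron: C6 carries hydrogen, and C5 carries bromine.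

B: And the two product sides, how do they compare in energy?

A: The reaction energy in electronic energy between the separate, relaxed molecules of the two sides at ωB97M-V/def2-TZVP//B3LYP-D3(BJ)/def2-SVP in the gas phase on the shift onto the substituted carbon path, 2.0 kcal/mol, and that on the shift away from the group path, 1.0 kcal/mol, are about the same.

B: Last, what are the two barriers from the method that made the geometries?

A: The barrier in electronic energy above the reactant at its lowest located minimum at B3LYP-D3(BJ)/def2-SVP in the gas phase on the shift onto the substituted carbon path, 9.7 kcal/mol, is higher than that on the shift away from the group path, 4.7 kcal/mol.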